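Start with what sits on the reacting atoms in this drawing: `COC(=O)[c:1]1[n:9][n:5][cH:7][n:2][n:6]1.CCO[C:3]#[CH:8]>>CCO[C:3]1=[CH:8][C@@H:7]2[N:5]=[N:9][C@@:1]1(C(=O)OC)[N:6]=[N:2]2`. The step drawn here, read from left to right, is a Diels-Alder reaction of an azine with an alkyne. The azine is a tetrazine, a six-membered ring of two carbons and four nitrogens, with the nitrogens in two bonded pairs. Its two carbons are the reacting ring atoms. C1 carries the methyl ester group, and C7 carries a hydrogen. C1 has N6 and N9 as ring neighbours, C7 has N2 and N5, and the pairs are linked as N9-N5 and N6-N2. The alkyne is ethoxyacetylene. Its C3 carries the ethoxy group through oxygen, and its C8 carries a hydrogen. Two bonds form, C1-C3 and C7-C8, which places the ethoxy-bearing carbon on the ester-bearing carbon and joins the two hydrogen-bearing carbons. The product is bicyclic, with C1 and C7 as bridgeheads joined by three two-atom bridges: C3-C8, N9-N5 and N6-N2. Each bridge is drawn as a double bond, C3-C8 having been the triple bond of the alkyne, while C1-N6, C1-N9, N2-C7 and N5-C7 are single bonds. C1 now bears the ester group, C3 and two nitrogens; C7 bears its hydrogen, C8 and two nitrogens. Barriers from the separated molecules, in electronic energy, in the gas phase, on geometries optimised at B3LYP-D3(BJ)/def2-SVP. 4.2 kcal/mol at B3LYP-D3(BJ)/def2-SVP, 11.9 kcal/mol at ωB97M-V/def2-TZVP: this step's barrier moves by +7.7 kcal/mol between the two. In its class 182 steps are computed alike, median move +4.5 kcal/mol; between +3.6 kcal/mol and +5.9 kcal/mol fall eight of ten moves: this step lies over the upper end of that span. The class's median added to the barrier at B3LYP-D3(BJ)/def2-SVP estimates the barrier at ωB97M-V/def2-TZVP for a next step computed alike, 1.4 kcal/mol being the allowance: it held in eight of ten or more of these steps. The bare distance between this step's two barriers is 7.7 kcal/mol; the sum with the median, 8.7 kcal/mol, is 3.2 kcal/mol off, outside the allowance. This step is itself among the 182 steps counted.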